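Every bond stays in place through this step, and both ends carry the same atoms joined in the same order, sharing this drawing: `N(/C(N)=N\[H])C(=O)c1[c:9]([n:1]([n:4]c1)-[c:2]1[c:6]2[cH:8]cc(=O)[nH]c2cc[c:5]1[O:7]C)[CH:3]1CC1`. Let me walk through it. An acylguanidine chain leads through its carbonyl onto a pyrazole ring, and that pyrazole holds N4 and N1 as neighbours. N1 is bonded to C2, which sits in the benzene half of a quinolinone; the other half of that bicycle is a lactam ring with its own carbonyl and ring nitrogen hydrogen. The step is the passage of two linked aromatic rings through one plane. The moving part is N1-C2, with the pyrazole on the one end and the quinolinone on the other. The structures and energies were taken from a neural network potential named OrbMol v2. Now the neighbours of that bond. Of the four atoms beside the axis, N4 is bare, C9 bears a branched alkyl carbon, C5 bears a methoxy group and C6 belongs to a fused ring. Some labels to keep handy: the branched carbon belongs to a cyclopropyl ring and holds H3, the methoxy oxygen is O7, and H8 sits on the fused-ring carbon bonded to C6.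

Questions before I look at the numbers. Which atoms have to pass each other when the rings line up? What angle do the rings keep at each stage? Does N1-C2 stretch on the way through? Does the angle at C2 open up to make room? How tight do the contacts get on each edge? What does the passage cost, and do the ends come out level?

Taking these in turn. In the flat form C9 lines up with C5, and N4 with C6. The twist of one ring against the other is about 65° in the form it leaves, 9° in the transition state and about 80° in the form it reaches. At the transition state the torsion C9-N1-C2-C6 comes to 172°. N1-C2 moves from 1.42 Å in the form it leaves to 1.45 Å at the saddle point and to 1.42 Å in the form it reaches. In the form it leaves the angle N1-C2-C6 is 119°, at the saddle point 120°, in the form it reaches 119°. The potential was trained to match ωB97M-V/def2-TZVPD. Now the contacts on each edge. At the transition state, where C9 meets C5, H3···O7 is down to 2.34 Å. Where N4 passes C6, the nearest approach is N4···H8 at 2.15 Å.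

Now for the cost. Energies are gas-phase electronic energy, counted from the starting form. Getting through the passage takes a barrier of 25.9 kcal/mol. The path started from a single initial conformer. Next, compare the ends. The end minus the start comes to 0.7 kcal/mol, and the two count as level. Keep the limit of these notes in mind. Only this passage was computed, not the one that brings C9 past C6.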